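`COC(=O)[CH:9]=[N+:8]=[N-:5].c1coc([C:3]#[CH:6])n1>>COC(=O)[C@H:9]1[N:8]=[N:5][C:3](c2ncco2)=[CH:6]1`

`C[CH:9]=[N+:8]=[N-:5].c1coc([C:3]#[CH:6])n1>>C[C@H:9]1[N:8]=[N:5][C:3](c2ncco2)=[CH:6]1`

Each of the two reactions drawn here, read from left to right, is a 1,3-dipolar cycloaddition of a diazo compound to an alkyne.

The methoxycarbonyl member and the methyl member use one and the same alkyne: a terminal triple bond between C3 and C6, with a hydrogen on C6 and an oxazole ring on C3. The ring is attached through its carbon between oxygen and nitrogen. Both members also share the diazo unit, a chain of C9, N8 and N5 with a formal positive charge on N8 and a formal negative charge on N5, and C9 carries one hydrogen. As drawn, no bond breaks. Two new bonds form in each member, C9-C6 and N5-C3, and these close the ring. C9-N8 drops to a single bond, and C6-C3 becomes a double bond. The one change from member to member is the second substituent on C9: the methoxycarbonyl member has an ester group there, bonded through its carbonyl carbon, and the methyl member has a methyl group. This group sits directly on C9, an atom that gains a bond. Each product is a neutral ring of five atoms, in the order C9, N8, N5, C3, C6, with one double bond between N8 and N5 and another between C3 and C6. In it, C9 is a saturated ring carbon bearing one hydrogen and the varied group, and C3 bears the oxazole ring.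

For either member a barrier is the height above the separated molecules; both levels use one set of geometries, optimised at B3LYP-D3(BJ)/def2-SVP; two barriers that lie 1.0 kcal/mol or less apart count as too close to call; all barriers here are electronic energies in the gas phase. At B3LYP-D3(BJ)/def2-SVP one finds a barrier of 13.9 kcal/mol for the methoxycarbonyl member and of 8.3 kcal/mol for the methyl member; the methyl member's is the lower by 5.6 kcal/mol. The methoxycarbonyl member comes to a barrier of 17.4 kcal/mol at ωB97M-V/def2-TZVP, the methyl member to one of 11.6 kcal/mol: the methyl member has the lower barrier, by 5.8 kcal/mol. Set against B3LYP-D3(BJ)/def2-SVP, ωB97M-V/def2-TZVP moves the methoxycarbonyl member's barrier by +3.5 kcal/mol and the methyl member's by +3.3 kcal/mol; the gap between the two, counted as the methyl member's barrier less the methoxycarbonyl member's, changes from -5.6 kcal/mol to -5.8 kcal/mol, by 0.2 kcal/mol. Over 327 counted pairs, made of 313 reactions of this class, the same change of level moves a barrier by 3.5 kcal/mol in the median and a pair's gap by 0.4 kcal/mol, sizes without sign; eight of ten gaps move by 1.1 kcal/mol or less; where the gap is called at B3LYP-D3(BJ)/def2-SVP, in 226 pairs, the order holds at ωB97M-V/def2-TZVP in 209, turns in 4 and is too close to call in 13; the count takes in this pair too. For a further pair of this class, take the gap at B3LYP-D3(BJ)/def2-SVP as the estimate of the gap at ωB97M-V/def2-TZVP, usually to within 1.1 kcal/mol; the barriers themselves move at least twice as far: 3.5 kcal/mol in the median against 0.4 kcal/mol; none of these numbers says how accurate either level is. Worked on this pair: a move of 0.2 kcal/mol, within the allowance of 1.1 kcal/mol; the methyl member has the lower barrier at B3LYP-D3(BJ)/def2-SVP and at ωB97M-V/def2-TZVP alike: the order holds.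

How often such an estimate holds was counted on some computed cases of the class; for further cases it may hold less often.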